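How high is the barrier for this step? Turn to the drawing: `[Au+:2]<-1(<-[P:5](C)(C)c2ccccc2)<-[C:3](#[C:4]1C)c1ccc(/C=C/C(=O)Nc2cc(c(c(c2)OC)OC)OC)cc1[NH2:1]>>[Au:2]([C:3]1c2c(cc(/C=C/C(Nc3cc(OC)c(OC)c(OC)c3)=O)cc2)[NH2+:1][C:4]=1C)<-[P:5](C)(c1ccccc1)C`

In the starting complex Au2 bears dimethylphenylphosphine, and the same gold atom holds the alkyne C3-C4 side-on. C3 carries a benzene ring, C4 carries a methyl group, and the amine N1 sits on the ring carbon beside the one that bears C3. A cinnamide arm ending in a trimethoxyphenyl group sits para to the ring carbon that bears C3. What kind of step is this? The step is the closure of a five-membered ring by a neighbouring heteroatom on a gold-bound alkyne. By the drawing, C4-N1 forms while Au2-C4 breaks. The origin of energies and structures is the neural network potential OrbMol v2. The complex bears one positive charge, and no counterion was included. Only this one step of the cycle was computed. Now hear the forecast.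

The forecaster had the structures, the type of step, the method and a remark on the start, but no number. The forecaster pictured the gold slipping toward C3, the aryl-bearing end, as the amine came in, which left C4 as the electrophilic end, with the methyl group helping it carry positive character. The phosphine, a modest donor, was taken to leave the gold only moderately electrophilic, and N1, an aniline nitrogen sharing its lone pair with the ring, counted as a fair nucleophile. The forecaster put most of the barrier down to strain, as the alkyne had to bend within the ring plane while N1 reached C4 at a tight angle, and gave the remote cinnamide arm only a mild pull on the electrons. With no base at hand and positive charge building on the nitrogen, the forecaster pitched the barrier at a moderate height. The product gained a strong carbon-nitrogen bond, a gold-carbon bond at C3 and an indole-like ring, but it paid with a localised ammonium charge in the gas phase, and the forecaster settled on a moderately downhill step. The saddle was pictured as early to middling, with C4-N1 still well above a bond and Au2-C4 stretched as the gold settled onto C3.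

What did the calculation find? OrbMol v2 imitates ωB97M-V/def2-TZVPD, and a small network trained at this level on similar steps corrected the electronic energies. The electronic energies hold no zero-point energy. Values are gas-phase electronic energy, counted from the first minimum. The computation yields an 11.2 kcal/mol barrier. The barrier belongs to one starting conformer. The forecast of 14.0 kcal/mol for the barrier turned out 2.8 kcal/mol too high. The step ends 10.2 kcal/mol below its start, and you then face a return barrier of 21.4 kcal/mol. On end minus start the forecaster named -10.0 kcal/mol, which is 0.2 kcal/mol too high.

What does the saddle look like? C4-N1 is 2.34 Å at the transition state and 1.52 Å in the product form. For C4-N1 in the transition state the guess came to 2.00 Å, 0.34 Å too short. Au2-C4 moves from 2.28 Å through 2.72 Å at the transition state to 3.06 Å. The guess of 2.70 Å for Au2-C4 at the saddle proved 0.02 Å too short. And the rest of the frame? Au2-C3 moves from 2.27 Å in the reactant form to 2.11 Å at the saddle and to 2.07 Å in the product form. C3-C4 runs from 1.23 Å in the reactant form to 1.26 Å at the saddle point and to 1.33 Å in the product form. The angle Au2-C3-C4 is 75° in the reactant form, 105° at the saddle point and 127° in the product form. At the transition state the angle P5-Au2-C3 is 176°, in the product form 179°. Au2-P5 is 2.30 Å in the reactant form, 2.30 Å at the saddle and 2.31 Å in the product form.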